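Question: for the fragmentation `[H]/N=C(/N)[NH:1][C:4](=O)[C:2](=C)C>>C=[CH:2]C.[H]/N=C(/N)[N:1]=[C:4]=O`, how high is the barrier, how long are the two bonds to the migrating hydrogen at the saddle point, and where between the two sides does that saddle point lie?

The forecaster could see the drawn structures and the list of bonds that change, and it could see none of the numbers of the calculation. What the drawings show is this. In the reactant `[H]/N=C(/N)[NH:1][C:4](=O)[C:2](=C)C` the nitrogen N1 carries the hydrogen H1 and is bonded to the carbonyl carbon C4, which in turn is bonded to C2, the carbon that bears the methyl group and the terminal methylene group. On the product side there are two molecules, `C=[CH:2]C` and `[H]/N=C(/N)[N:1]=[C:4]=O`. Between the two pictures C2-H1 forms, N1-H1 breaks and C4-C2 breaks, and N1-C4 rises to a double bond. The reacting atoms N1, H1, C2 and C4 form a ring of four atoms at the transition state.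

The forecaster reasoned that a four-membered arrangement would give poor orbital overlap. It reasoned that the hydrogen would have to shift between two atoms poorly aligned with the breaking carbon-carbon bond, so that the barrier should be high. Two features were expected to take something off it. The forecaster thought that the amidino group on N1 would donate electrons and help the developing isocyanate, mistaking for a donor a group that in fact withdraws electrons from N1. It also thought that the vinylic position of C2 would let delocalisation assist both the new bond to hydrogen and the cleaving carbon-carbon bond. For the geometry, the forecaster pictured a hydrogen bridging nitrogen and carbon. It expected the bond to nitrogen to be stretched but not gone, and it expected the bond to carbon to be clearly longer than a normal one. The forecaster judged that the transition state would be central.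

Bond orders (Wiberg, IAO basis) and IAO charges are ours, at B3LYP-D3(BJ)/def2-SVP on the geometries of the RGD1 data set. The saddle point and the energies are that set's own: electronic energies at B3LYP-D3/TZVP in the gas phase, each side as the set optimised it, each molecule on its own. The set assigned the saddle point to this reaction with a trained classifier, and it reports no path followed from it at a DFT level.

The geometry comes before the energies. At the carbon side of the bridging hydrogen the optimised saddle point has a C2-H1 distance of 1.24 Å at the transition state; the forecast of 1.45 Å for C2-H1 was 0.21 Å too long. At the nitrogen side the same structure shows an N1-H1 distance of 1.56 Å. On that bond, the forecast of 1.32 Å for N1-H1 was 0.24 Å too short. The third changing distance belongs to the carbon-carbon bond, for which the saddle point has a C4-C2 distance of 1.69 Å.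

The bond orders say how far each bond has changed. For the two bonds to hydrogen: C2-H1 has made 52% of its change in bond order, and N1-H1 has made 73% of its change in bond order. For the carbon-carbon bond, C4-C2 has made 31% of its change in bond order. Set against each of the bonds to hydrogen in turn, C2-H1 is further along than C4-C2 at the transition state, and at the transition state, N1-H1 is further along than C4-C2. The bond that gains double-bond character in the drawings has an N1-C4 bond order of 1.42 at the transition state. Over the whole set, the three forming and breaking bonds have made 52% of their change in bond order on average. As to the position of the saddle point, the blind forecast that the transition state would be central holds: the transition state is central.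

Now the energies. The two sides differ by a 12.1 kcal/mol reaction energy. For the back reaction the data set has a reverse barrier above the separate products that comes to 56.6 kcal/mol. In the forward direction the calculation gives a barrier of 68.7 kcal/mol above the reactant; the blind forecast of 62.0 kcal/mol for the barrier was 6.7 kcal/mol too low.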